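`Clc1ccccc1[N:5]=[N+:4]=[N-:3].NC(=O)[CH:7]=[CH2:2]`

N5-C2 and N3-C7: what do you have to make, and what do you have to give up, to get from one side of this step to the other? Read the step as drawn: `Clc1ccccc1[N:5]=[N+:4]=[N-:3].NC(=O)[CH:7]=[CH2:2]>>NC(=O)[C@@H:7]1[N:3]=[N:4][N:5](c2ccccc2Cl)[CH2:2]1`. As drawn, from left to right, this step is a 1,3-dipolar cycloaddition of an azide to an alkene.

Start on the left, with the two molecules you are handed. One is an aryl azide, `[N-:3]=[N+:4]=[N:5]c1ccccc1Cl`, a chain of three nitrogens. N5 is the nitrogen bonded to the benzene ring, N4 is the central nitrogen with a formal plus charge, and N3 is the terminal nitrogen with a formal minus charge. The other is acrylamide, `[CH2:2]=[CH:7]C(N)=O`, whose carbon-carbon double bond joins the methylene end C2 to C7. On the right you find one molecule, `NC(=O)[C@H]1CN(c2ccccc2Cl)N=N1`, and it carries no formal charges.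

What is new in it? N5-C2 forms, and N3-C7 forms. Each end of the nitrogen chain is now tied to one end of the alkene, and you can count a ring of five atoms: three nitrogens in a row and two carbons.

And what has to give way? C2-C7 drops to a single bond, and N5-N4 drops to a single bond. The formal charges on N4 and N3 are gone.

What sits at the reacting atoms? N3 bears no substituent, and C2 bears two hydrogens. N5 bears the benzene ring, with a chlorine on the ring carbon next to the one bonded to N5. C7 bears the amide group, and on the right you see it drawn as a stereocentre with one definite configuration.

The class is one in which two molecules become one; everything here is at B3LYP-D3(BJ)/def2-SVP in the gas phase, the geometries and harmonic frequencies too; for both reaction energies the reactant side's energy is taken off the product side's: a difference between the separate, relaxed molecules of the two sides; free energies are for ideal gases at 298.15 K, each species at 1 atm. This step's reaction energy is -30.3 kcal/mol in electronic energy and -12.4 kcal/mol in free energy: a correction of +17.9 kcal/mol. +14.6 kcal/mol is the entropy term by itself: two freely moving molecules have become one, which trades translation and rotation for vibration; zero-point energy and thermal enthalpy make up the other +3.3 kcal/mol of the correction. Over all 22,021 computed steps in which two molecules become one, whatever their class, none larger than 28 non-hydrogen atoms, the correction has a median of +18.1 kcal/mol, and four in five lie between +16.1 kcal/mol and +19.7 kcal/mol; without a class to go by, the estimate is the electronic reaction energy plus 18.1 kcal/mol, give or take 2.0 kcal/mol. That margin comes from the classes counted, most of them cycloadditions, and does not hold for every class: many steps that join two molecules add only about 15 kcal/mol. In this class by itself 636 steps are counted: a median correction of +17.5 kcal/mol, with four in five from +16.6 kcal/mol to +18.5 kcal/mol; this step lies inside that range. The finer rule puts the reaction energy in free energy of a further step of the class at its electronic reaction energy plus 17.5 kcal/mol, margin 1.0 kcal/mol, that range's farthest reach from its median; neither margin says how accurate a reaction energy is at this level: each measures the spread of the correction. On this step, by the count of molecules alone, -30.3 kcal/mol plus 18.1 kcal/mol gives -12.2 kcal/mol, 0.2 kcal/mol from the computed -12.4 kcal/mol: inside the count's margin of 2.0 kcal/mol. By the class's median, -30.3 kcal/mol plus 17.5 kcal/mol, the estimate for this step is -12.8 kcal/mol: a gap of 0.4 kcal/mol to the computed -12.4 kcal/mol, inside the class's margin of 1.0 kcal/mol; on this step the rule by the count of molecules is the closer of the two.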